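The step is drawn as `O=C(c1c(Cl)c[c:2]c(N(C[CH:3]=[CH2:8])C(=O)Nc2cccc(F)c2Cl)c1O)N1CCCC1>>O=C(c1c(Cl)c[c:2]2c(c1O)N(C(=O)Nc1cccc(F)c1Cl)C[CH:3][CH2:8]2)N1CCCC1`. C2 is a ring carbon that bears no hydrogen and carries the unpaired electron. One of its ring neighbours bears a hydrogen; the other bears a nitrogen. That nitrogen holds the allyl group, in which C3 and the terminal methylene carbon C8 share a double bond. It also holds the carbonyl of a urea, whose second nitrogen carries a phenyl ring with one chlorine and one fluorine. Further round the ring from C2, past the nitrogen-bearing carbon, stands a hydroxyl group, and next to it the carbon with the pyrrolidine amide. The step is an attack of an aryl radical on an allyl group that makes a six-membered ring. C8-C2 forms, and C8-C3 falls to a single bond. The product carries the unpaired electron on C3.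

What remains open can be put as questions. How far apart are C8 and C2 in the transition state, and how long is C8-C3 there? How high does the barrier lie, and where does the step finish?

The computation returns C8-C2 at 2.33 Å at the saddle point, with C8-C3 of length 1.35 Å at the saddle. On either side of that structure lie a C8-C3 distance of 1.32 Å at the start of the path and a C8-C3 distance of 1.49 Å at the product end. The new bond appears as a C8-C2 distance of 1.51 Å at the end of the path.

Now the energies. Both geometries and energies stem from a neural network potential named OrbMol v2. For these, the measure is gas-phase free energy (298 K and 1 atm, Grimme's treatment of low modes), from the reactant-side minimum. This step has a 4.3 kcal/mol barrier. It closes with a -38.0 kcal/mol reaction energy between the path's two minima. A single initial conformer lies behind the barrier. The potential imitates ωB97M-V in def2-TZVPD.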